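`C=[C:1](N(N)[N:3]=[CH2:4])[CH2:2]C`

Four atoms make up the ring in which the bonds change at the saddle point: C1, C2, N3 and the nitrogen that joins C1 to N3. The starting material is `C=NN(N)C(=C)CC`, written with labels as `C=[C:1](N(N)[N:3]=[CH2:4])[CH2:2]C`. C1 is the inner carbon of a vinyl unit; it carries the ethyl group through C2 and is bonded to the central nitrogen. That nitrogen also holds an amino group and N3, and N3 is drawn with a double bond to the methylene carbon C4.

In the step the ethyl group moves across. C2-C1 breaks and C2-N3 forms, so C2 travels from carbon to nitrogen past the central nitrogen that links them. The product is `C=[C-:1][N+](=[NH2+])[N:3]([CH2-:4])[CH2:2]C`. As drawn it has formal negative charges on C1 and C4 and formal positive charges on the central nitrogen and on the former amino nitrogen. C4-N3 drops to a single bond, and the bond between the central nitrogen and the former amino nitrogen rises to a double bond.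

For anyone thinking of making use of such a shift, the questions are simple. How high is the climb to that four-membered ring? How much does the answer move when the method changes? And where does the charged product lie against the starting material?

The convention for the energies comes next: barriers are counted from the minimum at the reactant end of the path; unless something else is named they are given in electronic energy, in the gas phase, at B3LYP-D3(BJ)/def2-SVP. The geometries of the saddle point and of the minima on both sides were found at B3LYP-D3(BJ)/def2-SVP, and every other method is a single energy evaluation on them.

For the climb itself, on the geometries optimised at B3LYP-D3(BJ)/def2-SVP, the saddle point's and those of the minima on both sides, the barrier in electronic energy above the minimum at the reactant end of the path in the gas phase comes to 105.5 kcal/mol at B3LYP/def2-SVP, 110.2 kcal/mol at M06-2X/def2-TZVP, 109.7 kcal/mol at ωB97M-V/def2-TZVP and 105.6 kcal/mol at B3LYP-D3(BJ)/def2-SVP. Within the one functional, at B3LYP-D3(BJ)/def2-SVP, in electronic energy, the D3(BJ) dispersion term moves the barrier, counted from the minimum at the reactant end of the path, by 0.1 kcal/mol, which counts as about the same. Turning to the next functional and basis set, going from B3LYP-D3(BJ)/def2-SVP to M06-2X/def2-TZVP//B3LYP-D3(BJ)/def2-SVP, in electronic energy in the gas phase, raises the barrier, counted from the minimum at the reactant end of the path, by 4.6 kcal/mol. For the remaining functional, going from B3LYP-D3(BJ)/def2-SVP to ωB97M-V/def2-TZVP//B3LYP-D3(BJ)/def2-SVP, in electronic energy in the gas phase, raises the barrier, counted from the minimum at the reactant end of the path, by 4.1 kcal/mol.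

Now the product end. At the geometry's own method the calculation gives a reaction energy of 77.3 kcal/mol in electronic energy between the minima at the two ends of the path at B3LYP-D3(BJ)/def2-SVP in the gas phase. Leaving out the dispersion term, it gives a reaction energy of 77.4 kcal/mol in electronic energy between the minima at the two ends of the path at B3LYP/def2-SVP//B3LYP-D3(BJ)/def2-SVP in the gas phase. The next method gives a reaction energy of 79.1 kcal/mol in electronic energy between the minima at the two ends of the path at M06-2X/def2-TZVP//B3LYP-D3(BJ)/def2-SVP in the gas phase. The remaining one gives a reaction energy of 80.1 kcal/mol in electronic energy between the minima at the two ends of the path at ωB97M-V/def2-TZVP//B3LYP-D3(BJ)/def2-SVP in the gas phase.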